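`C[B:6](C)[C@H:8]1[CH:4]=[CH:1][CH:9]=[C:7]1C1CC1>>C[B:6](C)[C@@H:4]1[CH:8]=[C:7](C2CC2)[CH:9]=[CH:1]1`

`C[B:6](C)[C@H:8]1[CH:4]=[CH:1][CH:9]=[C:7]1c1ccccc1F>>C[B:6](C)[C@@H:4]1[CH:8]=[C:7](c2ccccc2F)[CH:9]=[CH:1]1`

The two reactions shown share their class: either one, taken from left to right as drawn, is a [1,5]-sigmatropic shift of a boryl group around a cyclopentadiene ring.

The cyclopropyl member carries a cyclopropyl ring on C7 where the 2-fluorophenyl member carries a 2-fluorophenyl ring, with its fluorine on the ring carbon next to the one bonded to C7; that is the one group changed. The left-hand side of each reaction is a five-membered carbon ring with two double bonds and one saturated ring carbon, and a dimethylboryl group stands on that saturated carbon. On the left-hand side the saturated carbon is C8, bonded to the boron atom B6. On the right-hand side of each reaction the saturated carbon is C4, and B6 is bonded there. The bond changes are the same for the two members. B6-C4 forms and B6-C8 breaks. C8-C7 and C1-C9 each rise to a double bond; C4-C1 and C9-C7 each drop to a single bond. The changed group stands on C7 on each side. On the left-hand side, C7 is next to C8, the carbon holding B6, and C7 is itself an end of two of the ring bonds that change. On the right-hand side, C8 stands between C7 and C4, the carbon now holding B6, which puts the group one ring atom away from that carbon.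

Neither the kind of energy nor the level changes: each number is an electronic reaction energy at B3LYP-D3(BJ)/def2-SVP; either member's reaction energy is a difference between the reactant and the product, each at its lowest located minimum: right-hand side less left-hand side; the same structures, those optimised in the gas phase, are used in both media; a difference of 1.0 kcal/mol or less is too close to call; above that, the lower reaction energy is the more negative or less positive one.

The cyclopropyl member's reaction energy in the gas phase amounts to 1.1 kcal/mol, the 2-fluorophenyl member's to 4.0 kcal/mol; the two differ by 2.9 kcal/mol, with the cyclopropyl member the lower.

The cyclopropyl member has a reaction energy of 1.2 kcal/mol in a conductor-like polarizable continuum model of toluene, the 2-fluorophenyl member one of 3.9 kcal/mol, so that the cyclopropyl member lies 2.7 kcal/mol lower.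

On paper, the 2-fluorophenyl member's reaction forwards and the cyclopropyl member's backwards add up to an exchange, whose energy is the 2-fluorophenyl member's reaction energy less the cyclopropyl member's.

Putting the conductor-like model of toluene in place of the gas phase shifts the cyclopropyl member's reaction energy by +0.1 kcal/mol and the 2-fluorophenyl member's by -0.1 kcal/mol; the difference was +2.9 kcal/mol and becomes +2.7 kcal/mol: a change of 0.2 kcal/mol.

From 50 reactions of this class 65 pairs were formed and counted: one reaction energy shifts by 0.1 kcal/mol and a pair's difference by 0.2 kcal/mol (median sizes); in eight pairs out of ten the difference changes by 0.4 kcal/mol at most; a lower member can be named in the gas phase in 47 pairs: in the conductor-like model of toluene the same member is lower in 46, the other in none, and the call is too close in 1; that count includes this pair.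

For one more pair from the class, take the difference in the conductor-like model of toluene to be its value in the gas phase: within 0.4 kcal/mol of that value eight times out of ten; in 46 of the 47 ranked pairs the lower member stays the same; single reaction energies are shifted no more than differences in this class: 0.1 kcal/mol against 0.2 kcal/mol in the median; the 0.4 kcal/mol reflects how the differences scatter, not how accurate the continuum model is.

Held against that rule, this pair's difference changes by 0.2 kcal/mol, within the rule's 0.4 kcal/mol; the ranking is the same both times: the cyclopropyl member lies lower in the gas phase and in the conductor-like model of toluene.

How often such an estimate holds was counted on some computed cases of the class; for further cases it may hold less often.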